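What can be read off the drawing alone? In `C=[C:2]([O:6][CH3:3])[N:8](N)N` the carbon C2 is one end of a terminal double bond and carries two substituents. One is the oxygen O6, which bears the methyl carbon C3. The other is the nitrogen N8, which bears two amino groups. The products are `N[N:8](N)[CH3:3]` and `C=[C:2]=[O:6]`. The methyl carbon therefore ends up on nitrogen: C3-N8 forms, C3-O6 breaks, and N8-C2 breaks. The reacting atoms C2, O6, C3 and N8 form a ring of four atoms at the transition state.

What would one guess from this alone? The forecaster reasoned that the lone pair on N8 is partly shared with the alkene in the reactant. It reasoned that N8-C2 should therefore loosen first to free that pair, and that the methyl group would leave O6 only afterwards. The forecaster pictured a motion in two stages through a single saddle point. It expected that saddle point to be late, with the methyl group already on its way and with the nitrogen detached from C2. On the height, the forecaster argued that a methyl carbon passed between two heteroatoms inside a tight ring of four should be costly, and that the driving force toward the cumulated product would be weak.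

Before any number can be weighed, two conventions have to be known. On the energies, what follows is electronic energy at B3LYP-D3(BJ)/def2-SVP in the gas phase wherever nothing else is named, with each barrier counted from the minimum at the reactant end of the path. On the bonds, by bond order is meant the Wiberg bond order in the IAO basis.

The sceptic's opening question concerns the methyl carbon on the way up: how does it stand between oxygen and nitrogen, and what is the link from nitrogen to C2 doing there? In the calculation, at 25% of the stretch of the path in which the bonds change the electronic energy at B3LYP-D3(BJ)/def2-SVP in the gas phase is 57.5 kcal/mol above the minimum at the reactant end of the path, with C3-N8 at 2.15 Å (bond order 0.36), C3-O6 at 2.06 Å (0.43), N8-C2 at 1.47 Å (0.91).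

Where on this stretch is the top? The search along the path shows that the transition state comes at 28% of the stretch of the path in which the bonds change. Concerning its position: the blind forecast that the transition state would be late does not hold: judged by how far the bond changes have come, the transition state is early.

How high is that top? The path itself has a barrier in electronic energy above the minimum at the reactant end of the path at B3LYP-D3(BJ)/def2-SVP in the gas phase that comes to 57.7 kcal/mol. A single-point energy on the same geometries yields a barrier in electronic energy above the minimum at the reactant end of the path at ωB97M-V/def2-TZVP//B3LYP-D3(BJ)/def2-SVP in the gas phase that comes to 61.3 kcal/mol. As for the height, the blind forecast of 41.0 kcal/mol for the barrier in electronic energy above the minimum at the reactant end of the path at B3LYP-D3(BJ)/def2-SVP in the gas phase lies 16.7 kcal/mol under the calculated value.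

The next thing to know is the sequence of the two breaking bonds. For the methyl-oxygen link, C3-O6 is half changed at 23% of the stretch of the path in which the bonds change. For the link from nitrogen to the alkene carbon, N8-C2 is half changed at 69% of that stretch. The blind forecast that N8-C2 would change before C3-O6 along the path does not hold: along the path C3-O6 changes before N8-C2.

What about the new bond to nitrogen against the old one? Here along the path N8-C2 lags behind C3-N8.

Does the path pause anywhere between these events? With regard to its shape, the blind forecast that the path would run in two stages does not hold: the path runs in one stage.

One question is left, on the product side: once the methyl carbon has its new partner, where does the nitrogen stand with respect to C2, and what energy remains? Toward the product end, at 76% of the stretch of the path in which the bonds change the electronic energy at B3LYP-D3(BJ)/def2-SVP in the gas phase is 8.0 kcal/mol above the minimum at the reactant end of the path, with C3-N8 at 1.48 Å (bond order 0.97), C3-O6 at 2.61 Å (0.01), N8-C2 at 1.75 Å (0.55).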